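Look at which groups sit on the reacting atoms in this reaction as drawn: `C[S@@:4](=[O:5])[C:8](C)(CCC(F)(F)F)[CH3:1]>>C[S:4][OH:5].C[C:8](CCC(F)(F)F)=[CH2:1]`. As drawn, from left to right, this step is a sulfoxide syn elimination. What does S4 carry in the reactant? It bears a methyl group, the oxygen O5 through a double bond, and the carbon C8, and it is drawn as a stereocentre. And C8? This is a fully substituted carbon: besides S4 it bears a methyl group, the methyl carbon C1, and a two-carbon chain that ends in a trifluoromethyl group. Which hydrogen do you need to watch? It is H1, one of the three on C1. Now count the changes. Two bonds break, C8-S4 and H1-C1, and one forms, H1-O5. C1-C8 rises to a double bond. What comes out? You get two molecules: a sulfenic acid, in which O5 now bears the former H1 and is singly bonded to S4, and an alkene, in which C1 is a methylene end and C8 bears the methyl group and the fluorinated chain.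

Gas phase, electronic energies, barriers from the reactant at its lowest located minimum; the geometries come from B3LYP-D3(BJ)/def2-SVP. The barrier of this step: 22.6 kcal/mol at B3LYP-D3(BJ)/def2-SVP; 28.5 kcal/mol at B3LYP-D3(BJ)/def2-TZVP; the move, +5.9 kcal/mol. Computed alike, 121 steps of its class show a median move of +6.1 kcal/mol; between +5.0 kcal/mol and +7.2 kcal/mol fall eight of ten moves: this step lies inside that span. The class's median added to the barrier at B3LYP-D3(BJ)/def2-SVP estimates the barrier at B3LYP-D3(BJ)/def2-TZVP for a next step computed alike, 1.1 kcal/mol being the allowance: among the steps counted the allowance covered eight of ten or more. The bare distance between this step's two barriers is 5.9 kcal/mol; adding the median gives 28.7 kcal/mol and leaves 0.2 kcal/mol: within the allowance. The 121 steps counted include this step.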